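On seeing `COC(C)(C)C(N)C(=O)O` beside `COC(N)C(C)(C)C(=O)O`, the forecaster thought of two neighbouring groups trading places in a single event. The forecaster pictured the methoxy oxygen and the carboxyl carbon both bridging the two central carbons, each expected to be partly bonded to both. The forecaster reasoned that nothing leaves and nothing joins, so that no ionic shortcut should be open. Four partial bonds would then have to be paid for at once in a cramped four-centre array, and the forecaster concluded that the barrier should be very high. The forecaster argued that the same kinds of bonds are given up and made, so the transition state should sit near the middle of the path. The two carbon-oxygen distances were expected to be almost equal there, each being a stretched partial bond.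

What can be read off the drawing alone? In `C[O:1][C:2](C)(C)[CH:6](N)[C:3](=O)O>>C[O:1][CH:6](N)[C:2](C)(C)[C:3](=O)O`, O1 carries a methyl group and is attached to C2, which bears two further methyl groups. C6 bears the amino group and the carboxyl carbon C3. C2-O1 breaks and C6-C3 breaks. C6-O1 forms and C2-C3 forms. The reacting atoms O1, C2, C6 and C3 make up a ring of four atoms at the saddle point.

What has to be known next is how far the oxygen stands from the carbon that it leaves. In the starting minimum the optimised structure has C2-O1 measuring 1.42 Å at the reactant end of the path, and at the saddle point it has C2-O1 measuring 2.02 Å at the transition state. On this departing contact, the forecast of 1.95 Å for C2-O1 came out 0.07 Å too short, which counts as a hit.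

And how close has the oxygen come to its new carbon? The saddle point shows C6-O1 measuring 2.16 Å, against C6-O1 measuring 1.41 Å at the product end of the path. The blind forecast of 1.97 Å for C6-O1 at the transition state came out 0.19 Å too short.

What of the carbon that migrates? The same structure holds C6-C3 measuring 2.33 Å and C2-C3 measuring 2.28 Å.

Distances alone do not say how much bonding remains, and a second measure is needed. A word on conventions: charges are IAO charges and bond orders are Wiberg bond orders in the IAO basis, at B3LYP-D3(BJ)/def2-SVP. For the two breaking bonds, the bond order of C6-C3 at the transition state, 0.18, is smaller than that of C2-O1, 0.31. For the two forming bonds, the bond order of C2-C3 at the transition state, 0.25, is larger than that of C6-O1, 0.18. Expressed as progress, C6-C3 has covered 82% of the way to its product bond order at the transition state, while C6-O1 has covered 16% of the way to its product bond order. Does the oxygen carry extra charge while it is between its two carbons? The analysis assigns a charge of -0.40 e on O1 at the reactant end of the path and a charge of -0.58 e on O1 at the transition state.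

Where, then, does the saddle point lie on the way from one minimum to the other? The averaged figure answers: on average the four forming and breaking bonds stand at 49% of their change in bond order. As to its place, the blind forecast that the transition state would be central holds: the transition state is central.

How is the change spread over the path? Along the path the bonds change in one stage.

The remaining question is the height of the climb, and before any energy the convention must be fixed: energies are given in electronic energy at M06-2X/def2-TZVP//B3LYP-D3(BJ)/def2-SVP in the gas phase, unless something else is named, and a barrier is counted from the minimum at the reactant end of the path. How do the two end points compare? Between them the calculation finds a reaction energy of -1.5 kcal/mol in electronic energy between the minima at the two ends of the path at M06-2X/def2-TZVP//B3LYP-D3(BJ)/def2-SVP in the gas phase. How much does the answer for the climb depend on the functional? One alternative yields a barrier in electronic energy above the minimum at the reactant end of the path at ωB97M-V/def2-TZVP//B3LYP-D3(BJ)/def2-SVP in the gas phase that comes to 91.3 kcal/mol. The reference treatment returns a barrier in electronic energy above the minimum at the reactant end of the path at M06-2X/def2-TZVP//B3LYP-D3(BJ)/def2-SVP in the gas phase that comes to 93.9 kcal/mol. The blind forecast of 66.0 kcal/mol for the barrier in electronic energy above the minimum at the reactant end of the path at M06-2X/def2-TZVP//B3LYP-D3(BJ)/def2-SVP in the gas phase came out 27.9 kcal/mol too low.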